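Look at the two molecules as drawn. The nitrile oxide `CC(=O)[C:1]#[N+:2][O-:4]` carries an acetyl group on C1, and C1 is followed by N2 and O4. The alkene `O=[N+]([O-])/[CH:7]=[CH:3]/C(F)(F)F` has a nitro group on C7 and a trifluoromethyl group on C3. What has to happen? C1-C3 forms and O4-C7 forms, and the ring of the product `CC(=O)[C:1]1=[N:2][O:4][C@H:7]([N+](=O)[O-])[C@H:3]1C(F)(F)F` closes.

What would you say about the energies from the structures alone? A forecaster reasoned that the acetyl group pulls electron density out of the dipole. It reasoned that the nitro and trifluoromethyl groups make the alkene electron-poor as well, so that the orbital pairing should be mismatched and the climb should gain height. The forecaster thought that the linear dipole needs only slight bending, and that the alkene should be open at both ends. For the reaction energy the forecaster argued that a weak pi system is traded for two single bonds and a carbon-nitrogen double bond. It expected some lost conjugation with the acetyl group, and it expected the two neighbouring ring substituents to cost something.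

Now you need a convention: barriers are counted from the separated molecules; unless something else is named they are given in electronic energy, in the gas phase, at ωB97M-V/def2-TZVP//B3LYP-D3(BJ)/def2-SVP. For this saddle point the calculation finds a barrier in electronic energy above the separated molecules at ωB97M-V/def2-TZVP//B3LYP-D3(BJ)/def2-SVP in the gas phase that comes to 10.0 kcal/mol. On that height, the blind forecast of 13.0 kcal/mol for the barrier in electronic energy above the separated molecules at ωB97M-V/def2-TZVP//B3LYP-D3(BJ)/def2-SVP in the gas phase lies 3.0 kcal/mol over the calculated value. The product side comes with a reaction energy in electronic energy between the separate, relaxed molecules of the two sides at ωB97M-V/def2-TZVP//B3LYP-D3(BJ)/def2-SVP in the gas phase that comes to -54.2 kcal/mol. The blind forecast of -42.0 kcal/mol for the reaction energy in electronic energy between the separate, relaxed molecules of the two sides at ωB97M-V/def2-TZVP//B3LYP-D3(BJ)/def2-SVP in the gas phase lies 12.2 kcal/mol over the calculated value.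

From where else can you count? The two partners form a complex, and from that zero you get a barrier in electronic energy above the complex of the two partners at ωB97M-V/def2-TZVP//B3LYP-D3(BJ)/def2-SVP in the gas phase that comes to 15.3 kcal/mol. At the level of the geometry, counted from the complex of the two partners the barrier in electronic energy at B3LYP-D3(BJ)/def2-SVP in the gas phase is 7.6 kcal/mol higher than counted from the separated molecules. One caution: in a basis of this size each partner borrows the other's basis functions once the two are close, which lowers the complex and the transition state by a few kcal/mol against the separated molecules (basis-set superposition).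

Which number do other levels give for the same structures? Here is the answer: keeping the structures of the saddle point and of the minima on both sides as B3LYP-D3(BJ)/def2-SVP gave them, the barrier in electronic energy above the separated molecules in the gas phase is 4.8 kcal/mol at B3LYP-D3(BJ)/def2-SVP, 12.9 kcal/mol at M06-2X/def2-TZVP, 8.8 kcal/mol at PBE0-D3(BJ)/def2-TZVP, 10.6 kcal/mol at ωB97X-D/6-311+G(d,p) and 10.0 kcal/mol at ωB97M-V/def2-TZVP. Against the geometry's own level, set against B3LYP-D3(BJ)/def2-SVP, M06-2X/def2-TZVP//B3LYP-D3(BJ)/def2-SVP raises the barrier, counted from the separated molecules, by 8.1 kcal/mol, both in electronic energy in the gas phase. Likewise, set against B3LYP-D3(BJ)/def2-SVP, PBE0-D3(BJ)/def2-TZVP//B3LYP-D3(BJ)/def2-SVP raises the barrier, counted from the separated molecules, by 4.0 kcal/mol, both in electronic energy in the gas phase. And a solvent model? For acetonitrile, going from the gas phase to the SMD (solvation model based on density) continuum model of acetonitrile at B3LYP-D3(BJ)/def2-SVP, in electronic energy, raises the barrier, counted from the separated molecules, by 1.3 kcal/mol. For toluene, going from the gas phase to the SMD (solvation model based on density) continuum model of toluene at B3LYP-D3(BJ)/def2-SVP, in electronic energy, raises the barrier, counted from the separated molecules, by 1.7 kcal/mol.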